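Question: for the addition of `CC#[N+][O-]` to `COC(=O)C#CC(F)(F)F`, follow the reaction along its computed path and say where the transition state lies, how the two new bonds stand there, and how high the barrier is.

Start at the reactant end, with both molecules as drawn. In `C[C:8]#[N+:3][O-:7]`, a methyl group sits on C8, C8 is triply bonded to N3, and N3 carries a positive formal charge next to the negatively charged O7. In `COC(=O)[C:4]#[C:5]C(F)(F)F`, the triple bond joins C4, which bears the methyl ester group, to C5, which bears the trifluoromethyl group. The product `COC(=O)[c:4]1[c:8](C)[n:3][o:7][c:5]1C(F)(F)F` is a ring of five atoms, namely C4, C8, N3, O7 and C5. To close it, C8-C4 forms and O7-C5 forms. The ester-bearing carbon is thus joined to the methyl-bearing carbon, and the oxygen goes to the carbon with the trifluoromethyl group. The whole change is `C[C:8]#[N+:3][O-:7].COC(=O)[C:4]#[C:5]C(F)(F)F>>COC(=O)[c:4]1[c:8](C)[n:3][o:7][c:5]1C(F)(F)F`.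

Three things are open. Does the path pass through an intermediate or go through in a single sweep? Where on it does the transition state lie? How do C8-C4 and O7-C5 stand there relative to each other?

Two conventions are needed for what comes next. On the bonding side, charges are IAO charges and bond orders are Wiberg bond orders in the IAO basis. On the energy side, what follows is electronic energy at B3LYP-D3(BJ)/def2-SVP in the gas phase wherever nothing else is named, with each barrier counted from the complex of the two partners.

On the shape of the path, the calculation finds that the path runs in one stage. The reacting atoms form a ring of five atoms at the saddle point, and the thing to look at there is the pair of gaps that must close. At the top of the profile, 29% into the stretch of the path in which the bonds change, the electronic energy at B3LYP-D3(BJ)/def2-SVP in the gas phase stands at 12.7 kcal/mol above the complex of the two partners; C8-C4 is 2.31 Å long (bond order 0.22), O7-C5 is 2.16 Å long (0.24). As for its place, judged by how far the bond changes have come, the transition state is early. On the two new bonds, at the transition state, O7-C5 and C8-C4 are about equally far along.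

How high is this point? The path's own level yields a barrier in electronic energy above the complex of the two partners at B3LYP-D3(BJ)/def2-SVP in the gas phase that comes to 12.7 kcal/mol. A single-point energy on the same geometry returns a barrier in electronic energy above the complex of the two partners at ωB97M-V/def2-TZVP//B3LYP-D3(BJ)/def2-SVP in the gas phase that comes to 13.8 kcal/mol.

Beyond the saddle point, the question for each new bond is where its change reaches the midpoint. For the carbon-carbon bond, C8-C4 reaches half of its change at 54% of the stretch of the path in which the bonds change. For the oxygen-carbon bond, O7-C5 reaches half of its change at 58% of that stretch.

What remains is the product end, where the ring atoms can be inspected once the two contacts have become bonds of the ring. There, 98% into the stretch of the path in which the bonds change, the electronic energy at B3LYP-D3(BJ)/def2-SVP in the gas phase stands at 56.7 kcal/mol below the complex of the two partners; C8-C4 is 1.50 Å long (bond order 1.15), O7-C5 is 1.41 Å long (1.09).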